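Start at the reactant end of the path, where every bond stands as the left side of this reaction draws it: `C/[N+:5]([O-:9])=[CH:1]/c1cccc(Cl)c1.CS[C:8]#[CH:7]>>CS[C:8]1=[CH:7][C@@H:1](c2cccc(Cl)c2)[N:5](C)[O:9]1`. As drawn, from left to right, this step is a 1,3-dipolar cycloaddition of a nitrone to an alkyne.

You have two molecules in front of you, so take them one at a time. In the nitrone, C1 carries one hydrogen and a chlorophenyl group, and it is joined to N5 by a double bond. N5 carries a methyl group and the formal plus charge. Its other neighbour, O9, carries the formal minus charge. In the alkyne, C7 and C8 share a triple bond: C7 is the terminal carbon with its hydrogen, and C8 carries the methylthio group.

Now read across to the right side of the reaction. Two bonds form: C1-C7 and O9-C8. The molecule drawn there has a ring of five atoms: C1, C7, C8, O9 and N5. C1-N5 drops to a single bond. C7-C8, a triple bond on the left, is a double bond on the right. N5 and O9 carry no formal charge on that side. The groups stay on their atoms: the chlorophenyl group on C1, the methyl group on N5 and the methylthio group on C8.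

You need two conventions for the numbers. Here the level is B3LYP-D3(BJ)/def2-SVP in the gas phase, energies are told in electronic energy and a barrier is measured from the complex of the two partners, save where something else is named. Bond orders are Wiberg bond orders in the IAO basis.

Where do C1-C7 and O9-C8 stand at the point we look at on the climb? At 26% of the stretch of the path in which the bonds change, the electronic energy at B3LYP-D3(BJ)/def2-SVP in the gas phase is 17.3 kcal/mol above the complex of the two partners, with C1-C7 at 2.29 Å (bond order 0.20), O9-C8 at 2.35 Å (0.16).

Keep your eye on C7 and C8, the two carbons of the triple bond on the left. Where does the transition state lie? The transition state comes at 39% of the stretch of the path in which the bonds change.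

How high is it? The calculation finds a 19.4 kcal/mol barrier at B3LYP-D3(BJ)/def2-SVP in the gas phase, in electronic energy, above the complex of the two partners. Beside it stands a 21.5 kcal/mol barrier at ωB97M-V/def2-TZVP//B3LYP-D3(BJ)/def2-SVP in the gas phase, in electronic energy, above the complex of the two partners.

How much of their change in bond order have the two forming bonds made at that saddle point? The two forming bonds have made 32% of their change in bond order at the transition state, on average: by that measure (under 40% early, over 60% late) it is early; where it lies on the way, in per cent of the stretch, is another measure. The path has a single stage.

What do C1-C7 and O9-C8 look like past the transition state? At 74% of the stretch of the path in which the bonds change, the electronic energy at B3LYP-D3(BJ)/def2-SVP in the gas phase is 1.7 kcal/mol below the complex of the two partners, with C1-C7 at 1.64 Å (bond order 0.87), O9-C8 at 1.84 Å (0.68). The path goes on beyond the point at 74% of that stretch: the energy there is still 32.6 kcal/mol above the minimum at the product end of the path. The whole step comes out with a -34.3 kcal/mol reaction energy at B3LYP-D3(BJ)/def2-SVP in the gas phase, in electronic energy, between the minima at the two ends of the path.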